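A: Start with what is drawn. The reactant `[N:4]1=[N+:9]([CH2-:8])[CH2:3]1` is a ring of three atoms: N4, N9 and the methylene carbon C3. N9 carries the positive formal charge and holds, outside the ring, the methylene carbon C8 with the negative formal charge. N4 is drawn with a double bond to N9 and a single bond to C3.

B: And the product?

A: `[N:4]([N:9]=[CH2:8])=[CH2:3]` is an open chain. C8 and C3 are both terminal methylene groups, each drawn with a double bond to a nitrogen, and the two nitrogens are joined by a single bond. No formal charges are left.

B: So the ring has opened. Which ring bond goes?

A: C3-N9 breaks. C8-N9 rises to a double bond, and C3-N4 rises to a double bond. No atom is added or removed, and the hydrogens stay on their carbons.

B: Then the reacting atoms are the ring itself, three of them, plus C8 hanging on N9. What is open for me: how high is the climb, where on the way does the top lie, and does everything happen in a single sweep or in separate episodes?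

A: We can walk along the path with C3-N9 as the marker. Two conventions are needed. For the energies, unless something else is named, an energy here is an electronic energy at B3LYP-D3(BJ)/def2-SVP in the gas phase, and a barrier is counted from the minimum at the reactant end of the path. For the bonds, by bond order is meant the Wiberg bond order in the IAO basis.

B: Fine. Look at the ring bond near the reactant end. How long is it there, and what has the energy done?

A: The calculation gives a point there: 7% into the stretch of the path in which the bonds change, the electronic energy at B3LYP-D3(BJ)/def2-SVP in the gas phase stands at 10.1 kcal/mol above the minimum at the reactant end of the path; C3-N9 is 1.52 Å long (bond order 0.88).

B: Next question, the top. Where is it?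

A: According to the calculation, the transition state comes at 46% of the stretch of the path in which the bonds change. In addition, judged by how far the bond changes have come, the transition state is early.

B: How does that place compare with the marker bond's own midpoint?

A: For the marker the calculation finds that C3-N9 is half changed at 54% of the stretch of the path in which the bonds change.

B: Now the far side of the top. What do the ring bond and the energy look like there?

A: The calculation gives this on the product side: 75% into the stretch of the path in which the bonds change, the electronic energy at B3LYP-D3(BJ)/def2-SVP in the gas phase stands at 12.2 kcal/mol above the minimum at the reactant end of the path; C3-N9 is 1.83 Å long (bond order 0.32).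

B: And my question on episodes?

A: The calculation finds that along the path the bonds change in one stage.

B: That leaves the height of the climb.

A: At the geometry's own level the calculation gives a 20.3 kcal/mol barrier in electronic energy above the minimum at the reactant end of the path at B3LYP-D3(BJ)/def2-SVP in the gas phase.

B: Is there a second opinion on the same geometries?

A: Yes, the calculation there gives a 19.8 kcal/mol barrier in electronic energy above the minimum at the reactant end of the path at ωB97M-V/def2-TZVP//B3LYP-D3(BJ)/def2-SVP in the gas phase.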